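Question: how high is the barrier of this step, and on what does the number depend?

In `[CH:8]#[C:1][CH2:3][B:7](OC)OC` the boron atom B7 carries two methoxy groups and the methylene carbon C3, and C3 is joined to the alkyne carbon C1, whose triple bond ends at the terminal carbon C8. In `COC[CH:4]=[O:2]` the carbonyl carbon C4 carries one hydrogen and a methoxymethyl group, and O2 is the carbonyl oxygen. The step as drawn is `CO[B:7](OC)[CH2:3][C:1]#[CH:8].COC[CH:4]=[O:2]>>COC[C@@H:4]([CH:8]=[C:1]=[CH2:3])[O:2][B:7](OC)OC`. The step drawn here, read from left to right, is a propargylboration of an aldehyde, in which the far end of the triple bond takes the carbonyl carbon over a ring of six. Read from the drawing, C8-C4 forms, B7-O2 forms and C3-B7 breaks. C1-C3 rises to a double bond, O2-C4 drops to a single bond, and the triple bond C8-C1 becomes one of the two double bonds of the allene in `C=C=C[C@H](COC)OB(OC)OC`.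

The forecaster reasoned that the two methoxy groups would blunt the Lewis acidity of boron. It thought that the contact of O2 with B7 would be weak and that the barrier would stay up for that reason. The aldehyde should offer small resistance at C4. The forecaster argued that the exchange of a carbon-boron bond for a stronger boron-oxygen bond would drive the reaction, and it reasoned that turning a carbonyl pi bond into a carbon-carbon sigma bond would add to that drive. It expected the passage from alkyne to allene to cost some pi stabilization against this. The step was expected to run clearly downhill.

Which number stands as the barrier? Barriers are counted from the separated molecules; unless something else is named they are given in electronic energy, in the gas phase, at ωB97M-V/def2-TZVP//B3LYP-D3(BJ)/def2-SVP. The calculation gives a barrier of 5.1 kcal/mol in electronic energy above the separated molecules at ωB97M-V/def2-TZVP//B3LYP-D3(BJ)/def2-SVP in the gas phase. The blind forecast of 19.0 kcal/mol for the barrier in electronic energy above the separated molecules at ωB97M-V/def2-TZVP//B3LYP-D3(BJ)/def2-SVP in the gas phase came out 13.9 kcal/mol too high.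

Now the kind of energy. Zero-point energy comes first and brings a barrier of 6.4 kcal/mol in electronic energy with zero-point energy above the separated molecules at ωB97M-V/def2-TZVP//B3LYP-D3(BJ)/def2-SVP in the gas phase. Enthalpy comes next, with a barrier of 5.4 kcal/mol in enthalpy above the separated molecules at ωB97M-V/def2-TZVP//B3LYP-D3(BJ)/def2-SVP in the gas phase. Free energy brings a barrier of 20.8 kcal/mol in free energy (harmonic, 1 atm) above the separated molecules at ωB97M-V/def2-TZVP//B3LYP-D3(BJ)/def2-SVP in the gas phase. With low modes treated after Grimme the count stands at a barrier of 21.0 kcal/mol in free energy (low modes after Grimme, 1 atm) above the separated molecules at ωB97M-V/def2-TZVP//B3LYP-D3(BJ)/def2-SVP in the gas phase. For dissolved molecules the standard state of a free energy is the molar concentration, each species at unit molarity, in place of a fixed gas pressure. Under this standard state the harmonic treatment yields a barrier of 19.0 kcal/mol in free energy (harmonic, 1 M) above the separated molecules at ωB97M-V/def2-TZVP//B3LYP-D3(BJ)/def2-SVP in the gas phase. The Grimme treatment yields a barrier of 19.1 kcal/mol in free energy (low modes after Grimme, 1 M) above the separated molecules at ωB97M-V/def2-TZVP//B3LYP-D3(BJ)/def2-SVP in the gas phase.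

The reactant end of the path offers a second zero, the complex of the two partners. Counted from there, the computed climb is a barrier of 11.8 kcal/mol in electronic energy above the complex of the two partners at ωB97M-V/def2-TZVP//B3LYP-D3(BJ)/def2-SVP in the gas phase. The same zero carries a barrier of 14.3 kcal/mol in free energy (low modes after Grimme, 1 M) above the complex of the two partners at ωB97M-V/def2-TZVP//B3LYP-D3(BJ)/def2-SVP in the gas phase.

Last comes where the step leads. The step has a reaction energy of -38.8 kcal/mol in electronic energy between the minima at the two ends of the path at ωB97M-V/def2-TZVP//B3LYP-D3(BJ)/def2-SVP in the gas phase. It also has a reaction energy of -41.3 kcal/mol in electronic energy between the minima at the two ends of the path at B3LYP-D3(BJ)/def2-SVP in the gas phase. The overall balance comes to a reaction energy of -46.6 kcal/mol in electronic energy between the separate, relaxed molecules of the two sides at ωB97M-V/def2-TZVP//B3LYP-D3(BJ)/def2-SVP in the gas phase. The blind forecast of -27.0 kcal/mol for the reaction energy in electronic energy between the separate, relaxed molecules of the two sides at ωB97M-V/def2-TZVP//B3LYP-D3(BJ)/def2-SVP in the gas phase came out 19.6 kcal/mol too high.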